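`[F:4][C:8][F:3].N#CC[C:9]#[C:2]C(F)(F)F`

Two bonds have to be made, C8-C9 and C8-C2, and none has to be broken, in `[F:4][C:8][F:3].N#CC[C:9]#[C:2]C(F)(F)F>>N#CC[C:9]1=[C:2](C(F)(F)F)[C@@:8]1([F:4])[F:3]`. The step drawn here, read from left to right, is an addition of a singlet carbene to an alkyne (a cyclopropene forms). The carbene partner is difluorocarbene: C8 carries F4 and F3, has no other bond in the drawing, and bears no formal charge. The other partner is an open chain of five carbons with a nitrogen at one end, and its triple bond lies between C9 and C2. The two ends of that triple bond differ. C9 carries a methylene group, and the methylene carries the cyano group. C2 carries the trifluoromethyl group. Neither alkyne carbon bears a hydrogen. In the product, C8, C9 and C2 make up a ring of three members. C9-C2 is a double bond in that ring, where the open chain has a triple bond. C8 has four single bonds in the product, two to fluorine and two to carbon.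
Each barrier stands above the separated molecules; the structures are the gas-phase ones throughout, and a solvent model is laid on them in single-point calculations; the level is B3LYP-D3(BJ)/def2-SVP throughout, and the kind of energy is electronic. The barrier of this step is 5.9 kcal/mol in a conductor-like polarizable continuum model of acetonitrile, 4.4 kcal/mol in the SMD (solvation model based on density) continuum model of acetonitrile: a change of -1.5 kcal/mol. Among the steps counted for the class, 95 in all, a median shift of -1.9 kcal/mol is found, and a span of -2.2 kcal/mol to -1.3 kcal/mol for eight of ten; this step, itself counted, lies within that span. Should a further step of the class come up, the estimate of the barrier in the SMD model of acetonitrile is the value in the conductor-like model of acetonitrile less 1.9 kcal/mol; the margin that goes with the estimate is 0.6 kcal/mol, the farthest that the span runs from its median; no error of a continuum model is in that margin, only the spread of the shift. Carried out on this step, the rule gives 5.9 kcal/mol less 1.9 kcal/mol, that is 4.0 kcal/mol; in the SMD model of acetonitrile the calculation finds 4.4 kcal/mol, and that leaves 0.4 kcal/mol, inside the margin; the barrier in the conductor-like model of acetonitrile, left as it is, lies 1.5 kcal/mol from the value computed in the SMD model of acetonitrile. On the same geometries the more reliable ωB97M-V/def2-TZVP puts this step's gas-phase barrier 7.7 kcal/mol higher than B3LYP-D3(BJ)/def2-SVP does.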